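Let us start with what the forecaster could see, and what it could not. It had the two drawn molecules, `C[N:2]=[O:7]` and `C[C:8](=[O:5])O`, the product `C[N:2]1[O:7][C:8](C)(O)[O:5]1`, and the list of bonds that change. It had no energy, no length and no bond order from any calculation. For names at the board: partner A is `C[N:2]=[O:7]`, which bears N2 and O7, and partner B is `C[C:8](=[O:5])O`, which bears O5 and C8.

We can read the step off the drawing ourselves. N2-O5 forms and O7-C8 forms. N2-O7 drops to a single bond, and C8-O5 drops to a single bond. The product is a ring of four atoms, made of N2, O7, C8 and O5, with a methyl group on N2 and a methyl group and a hydroxyl group on C8.

Now the forecast. The forecaster reasoned that two double bonds joining side by side in this way lack good orbital overlap, so the barrier should be high. It thought the small ring and its two weak N-O bonds would leave the product above the reactant complex. A climb toward such a product should, in the forecaster's view, pass a transition state that looks like the product. On the lengths, the forecaster argued that the oxygen of the nitroso group would be the nucleophilic end and that the carbonyl carbon would be the natural place for it to attack. It therefore expected the bond from O7 to C8 to be the tighter of the two at the saddle point. The forecaster judged the nitrogen a weak taker of density from the carbonyl oxygen, so the bond from N2 to O5 should still be stretched there.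

We turn to the computed geometry, where the reacting atoms form a ring of four atoms. At the saddle point we find N2-O5 measuring 1.80 Å at the transition state. On this nitrogen-oxygen contact, the forecast of 2.05 Å for N2-O5 came out 0.25 Å too long. Across the ring the optimised structure has O7-C8 measuring 1.80 Å. The forecast of 1.75 Å for O7-C8 came out 0.05 Å too short, which counts as a hit.

How far have the bonds come? One convention beforehand: by bond order is meant the Wiberg bond order in the IAO basis, by charge the IAO charge, at B3LYP-D3(BJ)/def2-SVP. In these terms, N2-O5 stands at 60% of its change in bond order at the transition state, and O7-C8 stands at 51% of its change in bond order. For the pair, the two forming bonds have made 56% of their change in bond order on average. We also note that along the path the bonds change in one stage, with a synchronicity of 0.92 at the transition state. As for where the saddle point lies on the path, the blind forecast that the transition state would be late does not hold: the saddle point is central.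

That leaves the energies, and we fix the convention before writing any on the board: what follows is electronic energy at ωB97M-V/def2-TZVP on geometries from B3LYP-D3(BJ)/def2-SVP in the gas phase wherever nothing else is named, with each barrier counted from the complex of the two partners. Between the ends of the path the calculation gives a reaction energy of 35.1 kcal/mol in electronic energy between the minima at the two ends of the path at ωB97M-V/def2-TZVP//B3LYP-D3(BJ)/def2-SVP in the gas phase. For what it costs to bend each molecule into shape, the electronic distortion energy of partner B at B3LYP-D3(BJ)/def2-SVP in the gas phase, 22.9 kcal/mol, is larger than that of partner A, 11.7 kcal/mol. Two other methods come next, each as a check on the height: we have a 67.7 kcal/mol barrier in electronic energy above the complex of the two partners at B3LYP-D3(BJ)/def2-SVP in the gas phase and a 67.7 kcal/mol barrier in electronic energy above the complex of the two partners at M06-2X/def2-TZVP//B3LYP-D3(BJ)/def2-SVP in the gas phase. The value we keep is a 65.3 kcal/mol barrier in electronic energy above the complex of the two partners at ωB97M-V/def2-TZVP//B3LYP-D3(BJ)/def2-SVP in the gas phase. Against this height, the blind forecast of 42.0 kcal/mol for the barrier in electronic energy above the complex of the two partners at ωB97M-V/def2-TZVP//B3LYP-D3(BJ)/def2-SVP in the gas phase came out 23.3 kcal/mol too low.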